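Notes to self, one pair of reactions. The formyl member: `CC(C)(C)[C:8]#[N+:3][N-:6]C.O=C[CH:1]=[CH2:5]>>CC(C)(C)[C:8]1=[N:3][N:6](C)[C@H:1](C=O)[CH2:5]1`. The methyl member: `CC(C)(C)[C:8]#[N+:3][N-:6]C.C[CH:1]=[CH2:5]>>CC(C)(C)[C:8]1=[N:3][N:6](C)[C@@H:1](C)[CH2:5]1`. The two reactions shown share their class: either one, taken from left to right as drawn, is a 1,3-dipolar cycloaddition of a nitrile imine to an alkene.

One change separates the two structures: C1 carries a formyl group in the formyl member and a methyl group in the methyl member. Left-hand side, both members: two separate molecules. One is the nitrile imine, a chain of C8, N3 and N6, with a tert-butyl group on C8, a methyl group on N6, a formal plus charge on N3 and a formal minus charge on N6. The other is the alkene, with its double bond C5-C1; C5 is a methylene end and C1 holds the varied group. Right-hand side, both members: one neutral molecule, with a ring of five atoms: C8, N3, N6, C1, C5. That side has two bonds the left-hand side lacks: C8-C5 forms and N6-C1 forms. No bond breaks. C5-C1 drops to a single bond. C8-N3, a triple bond on the left, stands as a double bond on the right. The varied group sits directly on C1 on each side, an atom whose bonds change: an alkene carbon on the left, a ring carbon on the right.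

One definition serves both members: right-hand side less left-hand side, taken between the separate, relaxed molecules of the two sides; neither the kind of energy nor the level changes: each number is an electronic reaction energy at B3LYP-D3(BJ)/def2-SVP; structures are not part of the comparison: reactants and products are the gas-phase ones in both media; which member has the lower, that is the more negative, reaction energy is said only for differences above 1.0 kcal/mol. In the gas phase the formyl member shows a reaction energy of -63.0 kcal/mol, the methyl member one of -66.6 kcal/mol; the two differ by 3.6 kcal/mol, with the methyl member the lower. The formyl member's reaction energy in a conductor-like polarizable continuum model of acetonitrile amounts to -61.0 kcal/mol, the methyl member's to -65.5 kcal/mol: a difference of 4.5 kcal/mol, and the methyl member lies lower. Subtracting the formyl member's reaction energy from the methyl member's gives the energy of a formal exchange: the methyl member's reaction forwards, the formyl member's backwards. On going from the gas phase to the conductor-like model of acetonitrile the reaction energy of the formyl member shifts by +2.0 kcal/mol, the one of the methyl member by +1.1 kcal/mol; the difference was -3.6 kcal/mol and becomes -4.5 kcal/mol: a change of 0.9 kcal/mol. For 178 counted pairs from 213 reactions of the class, signs aside, the median is 1.2 kcal/mol for a reaction energy's shift and 0.7 kcal/mol for a difference's change, and 1.2 kcal/mol bounds the change in eight pairs out of ten; a lower member is named in the gas phase in 123 pairs; in the conductor-like model of acetonitrile that member stays lower in 109, gives way in none, and the call is too close in 14; the pairs counted for the class include this pair. For a pair of the class that was not counted, take the difference in the conductor-like model of acetonitrile to be its value in the gas phase: within 1.2 kcal/mol of that value eight times out of ten; the lower member stays the lower in 109 of 123 pairs that can be ranked; for a single reaction energy the median shift is 1.2 kcal/mol: above a difference's 0.7 kcal/mol, yet under twice that; whether the continuum model is right in itself, these counts do not say. The rule, applied to this pair, misses by 0.9 kcal/mol, within the 1.2 kcal/mol allowed; in the gas phase as in the conductor-like model of acetonitrile, the lower reaction energy belongs to the methyl member.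

How often such an estimate holds was counted on some computed cases of the class; for further cases it may hold less often.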